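`C[N:7]1[C:2](=[O:1])[C:6](=O)[C:4](Cl)=[C:9]1c1ccccc1Cl`

Of the bonds to be made and broken, the drawing holds two, N7-C2 and C2-C6, both breaking, in the reaction `C[N:7]1[C:2](=[O:1])[C:6](=O)[C:4](Cl)=[C:9]1c1ccccc1Cl>>C/[N:7]=[C:9](\c1ccccc1Cl)[C:4](Cl)=[C:6]=O.[C-:2]#[O+:1]`. As drawn, from left to right, this step is a loss of carbon monoxide from a pyrrole-2,3-dione to an imidoylketene. No bond forms between atoms that are apart in the reactant. The reactant is built on a five-membered ring of N7, C2, C6, C4 and C9. N7 is the ring nitrogen, carries a methyl group and is bonded to C2 and C9. C2 bears O1 as a carbonyl oxygen and stands between N7 and C6. C6 is a further carbonyl carbon with an oxygen of its own, and it is joined to C4. C4 carries a chlorine atom and is double-bonded to C9, and C9 carries a phenyl ring with a chlorine atom ortho to the point of attachment. With both of its ring bonds gone, C2 departs with O1 as carbon monoxide, `[C-:2]#[O+:1]`, drawn with a formal negative charge on C2 and a formal positive charge on O1. C2-O1, a double bond in the reactant, is a triple bond in that product. The ring is open in the other product, `C/[N:7]=[C:9](/[C:4](Cl)=[C:6]=O)c1ccccc1Cl`, a chain running from N7 through C9 and C4 to C6. N7-C9 rises to a double bond. C4-C9 drops to a single bond. C6-C4 rises to a double bond, which leaves C6 as the ketene carbon, double-bonded to C4 and to its oxygen. The zero of every barrier is the reactant at its lowest located minimum; no structure was relaxed in a solvent model: each such model acts on the gas-phase geometries as they are; all barriers rest on electronic energies from B3LYP-D3(BJ)/def2-SVP. The barrier of this step is 49.6 kcal/mol in the gas phase, 54.6 kcal/mol in a conductor-like polarizable continuum model of acetonitrile: the change of medium shifts the barrier by +5.0 kcal/mol. Taking the 245 counted steps of the class together, the same change of medium shifts the barrier by +5.1 kcal/mol in the median, and by +4.0 kcal/mol to +6.0 kcal/mol in eight of ten; this step, itself counted, lies within that span. Should a further step of the class come up, to get the barrier in the conductor-like model of acetonitrile, add 5.1 kcal/mol to the one in the gas phase; the margin on that is 1.1 kcal/mol, the span's greatest distance from the median; no error of a continuum model is in that margin, only the spread of the shift. Taking this step as the case, 49.6 kcal/mol plus 5.1 kcal/mol is 54.7 kcal/mol; the barrier computed in the conductor-like model of acetonitrile is 54.6 kcal/mol; the gap, 0.1 kcal/mol, lies inside the margin; the barrier in the gas phase, left as it is, lies 5.0 kcal/mol from the value computed in the conductor-like model of acetonitrile.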